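A: The step is `c1c(C2CC2)[c:3]([O:4][CH2:11][CH:5]=[CH2:6])[cH:9][cH:10][cH:8]1>>C1=C(C2CC2)[C:3](=[O:4])[C@H:9]([CH2:6][CH:5]=[CH2:11])[CH:10]=[CH:8]1`. C3 carries the ether oxygen O4, and O4 carries a three-carbon allyl chain, C11, then C5, then C6, with its double bond between C5 and C6. One ring neighbour of C3 bears the cyclopropyl group; the other neighbour, C9, bears a hydrogen.

B: What changes between the two drawn structures?

A: The chain leaves O4 and arrives on C9: C9-C6 forms and O4-C11 breaks.

B: So the chain attaches through the opposite end from the one that held O4?

A: Yes. C11 held O4, and in the product it is the terminal carbon of the alkene. C11-C5 rises to a double bond and C5-C6 drops to a single bond.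

B: And the ring?

A: The benzene ring is gone, and the product is a cyclohexadienone. C3-O4 rises to a double bond, so C3 is a ketone carbon. C9-C3 and C9-C10 drop to single bonds, and C10-C8 rises to a double bond. C9 holds its hydrogen and the chain as well; it is a stereocentre in the product as drawn.

B: Does the cyclopropyl group take part?

A: No bond of that group changes. It stays on the ring carbon next to C3, and in the product that carbon is one end of a ring double bond.

B: Which atoms make up the ring at the transition state?

A: C3, O4, C11, C5, C6 and C9 form a six-membered ring at the saddle point, in a boat shape. C9-C10 and C10-C8 lie outside that ring.

B: How high does that saddle point stand?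

A: No structure was relaxed in a solvent: each number there rests on single points at the gas-phase geometries and is set against the gas phase; energies are electronic, at B3LYP-D3(BJ)/def2-SVP, the barrier counted from the minimum at the reactant end of the path; 0.5 kcal/mol or less counts as about the same. The calculation finds a barrier of 35.4 kcal/mol in the gas phase for this step.

B: In acetonitrile the conductor-like model lowers the barrier by 1.7 kcal/mol and SMD lowers it by 1.0 kcal/mol.

A: C6 and C9 are the two carbons that become bonded. In toluene the conductor-like model lowers the barrier by 0.9 kcal/mol and SMD lowers it by 0.5 kcal/mol: the second counts as about the same as in the gas phase.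

B: Of the two solvents in the conductor-like model, acetonitrile gives the lower barrier, by 0.8 kcal/mol.

A: O4 stays bonded to C3 in both drawn structures. By charge is meant the IAO charge.

B: The labelled atoms are the oxygen O4, the chain carbons C11, C5 and C6, and the ring carbons C3, C9, C10 and C8: C9-C6 forms, O4-C11 breaks, C3-O4, C11-C5 and C10-C8 rise to double bonds, and C9-C3, C5-C6 and C9-C10 drop to single bonds.

A: Signs aside, the labelled atoms bear 0.23 e more charge at the transition state than at the reactant end of the path. In every 100 steps computed alike whose labelled atoms bear over 0.10 e more charge, signs aside, at the transition state, acetonitrile in the conductor-like model lowers the barrier in 73, raises it in 7 and leaves it about the same in 20: this step belongs to the 73 with the lower barrier; in SMD acetonitrile lowers this step's barrier.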